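`COc1ccccc1[C:5](C)(C)[C:9](=[O:4])[N-:3][Br:1]`

Three bonds concern you in this step: C5-N3, C5-C9 and N3-Br1. Write the step down and keep it in front of you: `COc1ccccc1[C:5](C)(C)[C:9](=[O:4])[N-:3][Br:1]>>COc1ccccc1[C:5](C)(C)[N:3]=[C:9]=[O:4].[Br-:1]`. C5-N3 forms, while C5-C9 and N3-Br1 break. As drawn, from left to right, this step is a Hofmann rearrangement of an N-haloamide anion to an isocyanate and a halide ion.

Take your time with the drawing before you touch any number. C5 carries two methyl groups and a benzene ring, and that ring has a methoxy group on the neighbouring ring carbon. C9 is the carbonyl carbon, double-bonded to O4. N3 bears the formal negative charge and is bonded to both C9 and Br1. On the right, C5 is bonded to N3, Br1 has left as bromide, and C9-N3 rises to a double bond.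

What do you need to ask? Does Br1 leave while C5 is still on C9, or does C5 start across to N3 while Br1 is still attached? Is there an intermediate on the way? Here is your answer to the last question: the path runs in one stage. The saddle point has a single imaginary frequency of 424i cm-1.

What does that structure look like? The optimised geometry has lengths of 2.29 Å for C5-N3 and 1.86 Å for C5-C9 and 2.49 Å for N3-Br1 at the transition state. And how far has each bond come? By bond order is meant the Wiberg bond order in the IAO basis, by charge the IAO charge, at B3LYP-D3(BJ)/ma-def2-SVP (with p functions on hydrogen). N3-Br1 has made 60% of its change in bond order at the transition state, and C5-C9 has made 45% of its change in bond order. For the new bond, C5-N3 has made 18% of its change in bond order. As for the sequence, along the path C5-N3 lags behind N3-Br1, and along the path C5-N3 lags behind C5-C9. Which of the two breaking bonds keeps the greater bond order at the saddle point? The bond order of C5-C9 at the transition state, 0.49, is larger than that of N3-Br1, 0.36. What moves in the imaginary mode? C5-C9 makes up 56% of the stretching of the three forming and breaking bonds in the imaginary mode, and N3-Br1 makes up 37% of the stretching of the three forming and breaking bonds in the imaginary mode.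

Which atom takes up the negative charge on the way? On Br1, compare Br1 with a charge of -0.12 e at the reactant end of the path with Br1 with a charge of -0.65 e at the transition state. On N3, compare N3 with a charge of -0.58 e at the reactant end of the path with N3 with a charge of -0.39 e at the transition state.

Where between reactant and product does this structure lie? The saddle point is central, with a synchronicity of 0.72 at the transition state.

How high is the climb? Unless something else is named, barriers are counted from the minimum at the reactant end of the path and given in free energy (harmonic, 1 M), in a conductor-like polarizable continuum model of water, at ωB97M-V/def2-TZVP//B3LYP-D3(BJ)/ma-def2-SVP (with p functions on hydrogen); the geometries were optimised in that medium too. In the calculation, with the saddle point and the minima on both sides kept as optimised at B3LYP-D3(BJ)/ma-def2-SVP (with p functions on hydrogen), the barrier in free energy (harmonic, 1 M) above the minimum at the reactant end of the path in a conductor-like polarizable continuum model of water comes to 10.8 kcal/mol at B3LYP-D3(BJ)/ma-def2-SVP (with p functions on hydrogen), 16.6 kcal/mol at M06-2X/def2-TZVP, 14.0 kcal/mol at PBE0-D3(BJ)/def2-TZVP, 16.5 kcal/mol at ωB97X-D/def2-TZVP and 17.5 kcal/mol at ωB97M-V/def2-TZVP.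

And where does the step end? It closes with a -46.4 kcal/mol reaction energy between the minima at the two ends of the path, in free energy (harmonic, 1 M) at ωB97M-V/def2-TZVP//B3LYP-D3(BJ)/ma-def2-SVP (with p functions on hydrogen) in a conductor-like polarizable continuum model of water.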